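Question: for the step `CC(C)/[CH:7]=[S+:2]/[O-:3].[CH:6]#[CH:5]>>CC(C)[C@H:7]1[S:2][O:3][CH:5]=[CH:6]1`, how high is the barrier, what are the lengths of the two new bonds at the transition state, and where on the path does that transition state stand?

The forecaster reasoned that acetylene carries no activating group and that the dipole and the triple bond should interact without strong polarisation. The step drawn here, read from left to right, is a 1,3-dipolar cycloaddition of a sulfine (a thiocarbonyl oxide) to an alkyne. Partner A is `CC(C)/[CH:7]=[S+:2]/[O-:3]`, which bears S2, O3 and C7, and partner B is `[CH:6]#[CH:5]`, which bears C5 and C6. Read from the drawing, C7 joins C6 and O3 joins C5, so two bonds form and a ring of five atoms closes, holding C7, S2, O3, C5 and C6. C7-S2, drawn double, drops to a single bond, and C6-C5, drawn triple, is drawn double in the product. C7 bears the isopropyl group.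

The forecaster argued that a dipole built on sulfur should be less eager than its lighter analogues because its long bonds would set the termini far apart and would demand distortion of the linear alkyne. The forecaster expected the isopropyl group to add a further cost at the carbon end. The forecaster judged the barrier from these costs, counted from the preassociated complex. The forecaster thought that the softer, more polarizable C7 should form a long bond to C6. The forecaster reasoned that the compact O3 should bond more strongly at distance (a mistake, since compact orbitals overlap less at long range) and reach C5 at a shorter separation. It reasoned that both distances should stay far from their final values while the alkyne should already be bent. The forecaster concluded that the transition state should be central, neither clearly early nor late.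

Now the calculation. For all that comes next, unless something else is named, an energy here is an enthalpy at ωB97M-V/def2-TZVP on geometries from B3LYP-D3(BJ)/def2-SVP in the gas phase, and a barrier is counted from the complex of the two partners. The climb comes out as a 24.5 kcal/mol barrier in enthalpy above the complex of the two partners at ωB97M-V/def2-TZVP//B3LYP-D3(BJ)/def2-SVP in the gas phase. The blind forecast of 19.5 kcal/mol for the barrier in enthalpy above the complex of the two partners at ωB97M-V/def2-TZVP//B3LYP-D3(BJ)/def2-SVP in the gas phase came out 5.0 kcal/mol too low. For the whole step the calculation has a -47.6 kcal/mol reaction energy in enthalpy between the minima at the two ends of the path at ωB97M-V/def2-TZVP//B3LYP-D3(BJ)/def2-SVP in the gas phase.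

The geometry comes next. The carbon end of the dipole meets C6 with a C7-C6 distance of 2.18 Å at the transition state. The forecast of 2.30 Å for C7-C6 came out 0.12 Å too long, which counts as a hit. On the oxygen side the optimised structure has an O3-C5 distance of 2.20 Å. The forecast of 2.15 Å for O3-C5 came out 0.05 Å too short, which counts as a hit. The ring in its final form carries a C7-C6 distance of 1.51 Å at the product end of the path and an O3-C5 distance of 1.35 Å.

What remains is the position of the saddle point on the path. By bond order is meant the Wiberg bond order in the IAO basis, by charge the IAO charge, at B3LYP-D3(BJ)/def2-SVP. The two forming bonds show a C7-C6 bond order of 0.36 at the transition state and an O3-C5 bond order of 0.29. The guess that O3 would bond more strongly than C7 does not hold. The dipole and the triple bond carry a C7-S2 bond order of 1.34, a C6-C5 bond order of 2.56 and an S2-O3 bond order of 1.16. The oxygen terminus shows O3 with a charge of -0.79 e at the reactant end of the path and O3 with a charge of -0.71 e at the transition state. Its alkyne partner atom shows C5 with a charge of -0.20 e at the reactant end of the path and C5 with a charge of -0.11 e at the transition state. C7-C6 has made 35% of its change in bond order, and O3-C5 has made 25% of its change in bond order. On average the two forming bonds stand at 30% of their change in bond order. The blind forecast that the transition state would be central does not hold: the saddle point is early.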